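`[O:8]=[C:4]([C:3](=[O:2])O)[NH:5][c:7]1[cH:6]cc(cc1)C[C@@H](c1oc2c(n1)cccc2)S(=O)(N)=O`

A: Beside C4-N5 sit O8 and the acid group at C3 on the carbon side, with H5 and the aryl ring at C7 on the nitrogen side. Here is the whole molecule: `[O:8]=[C:4]([C:3](=[O:2])O)[NH:5][c:7]1[cH:6]cc(cc1)C[C@@H](c1oc2c(n1)cccc2)S(=O)(N)=O`

B: The motion is a rotation about the carbon-nitrogen bond of an N-aryl amide. Opposite C7, the ring carries a methylene link to a carbon that bears a sulfonamide group and a benzoxazole ring.

A: Which atoms swap sides over the carbonyl? C7 and H5 trade places: C7 is on the side of O8 in the form it leaves, H5 in the form it reaches. That gives us the moving part, and the atoms to watch.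

B: Both energies and geometries were computed with OrbMol v2, a neural network potential.

A: The forecaster saw the structures, the kind of step and a remark on the starting form, and no number. It took the start for the extended amide form, held by a weak contact from H5 to O2 and by a flat chain that kept the ring conjugated with N5. It reasoned that rotation broke the overlap between the nitrogen lone pair and C4, and that the aryl ring, competing for that lone pair, lowered the cost. Against this it set the electron-poor acid carbonyl, which made C4 a stronger acceptor, and the lost contact, and both raised the barrier. It placed the end form uphill, with the contact gone and the ring forced to twist away from C3. At the saddle, it pictured C4-N5 stretching as its double-bond character went.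

B: The scale is gas-phase electronic energy, from the starting minimum, except where stated. The climb comes to a 22.2 kcal/mol barrier in electronic energy. The path began from one starting conformer. The same climb carries a barrier of 21.0 kcal/mol in free energy (298 K, one atmosphere, low modes treated after Grimme). Alongside stands a barrier of 15.5 kcal/mol in electronic energy for the way back.

A: How did the forecast do? The guess for the barrier in electronic energy, 17.0 kcal/mol, proved 5.2 kcal/mol too low.

B: Counted from the start, the final form is 6.7 kcal/mol higher in electronic energy. The free energy of the step at 298 K comes to 6.2 kcal/mol. The forecast of 6.0 kcal/mol for the end minus the start in electronic energy proved 0.7 kcal/mol too low.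

A: And the axis? In the form it leaves C4-N5 is 1.35 Å, at the saddle point 1.43 Å, in the form it reaches 1.36 Å. The guess of 1.43 Å for the axis at the saddle point met the computed value.

B: OrbMol v2 was trained to match ωB97M-V in def2-TZVPD. Around the axis, in the form it leaves the angle sum at N5 is 360°, at the transition state about 335°, in the form it reaches 360°. C4-O8 passes from 1.21 Å through 1.19 Å in the transition structure to 1.21 Å. At the transition state both groups on N5 lean toward O8, one on each face of the carbonyl plane.

A: How far does the turn carry H5? The torsion angle O8-C4-N5-H5 passes from about 180° through 66° at the saddle to about 5°. In the form it leaves the dihedral angle O8-C4-N5-C7 is about 0°, at the transition state -61°, in the form it reaches about -175°. The distance H5···O2 goes from 2.2 Å through 3.9 Å at the saddle to 3.9 Å.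

B: What else moves? A turn about C7-N5 comes with the motion. The twist about C7-N5 (zero when flat) is about 0° in the form it leaves, about 45° in the transition state and about 50° in the form it reaches. C4-C3 turns as well on the way. The tilt about C4-C3, counted from flat, reads about 70° at the saddle, against about 5° in the form it leaves and about 65° in the form it reaches.

A: What stays open?

B: Just one of the two ways over the top was computed.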